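`[N-:1]=[N+:6]=[O:9].C/[CH:4]=[CH:7]/CC#N>>C[C@H:4]1[N:1]=[N:6][O:9][C@@H:7]1CC#N`

`[N-:1]=[N+:6]=[O:9].C/[CH:4]=[CH:7]/OC(F)(F)F>>C[C@@H:4]1[N:1]=[N:6][O:9][C@H:7]1OC(F)(F)F`

Each of the two reactions drawn here, read from left to right, is a 1,3-dipolar cycloaddition of nitrous oxide to an alkene.

Common to the cyanomethyl member and the trifluoromethoxy member are the nitrous oxide and the substituted double bond. Nitrous oxide is drawn as a chain of three atoms, with a formal negative charge on the terminal nitrogen N1, a formal positive charge on the central nitrogen N6, and oxygen O9 at the other end. The alkene partner has its double bond between C4 and C7, with a methyl group on C4. The two ends of the chain add across that double bond: in the same step, O9-C7 forms and N1-C4 forms. The O9-N6 bond drops to a single bond, and the C7-C4 bond drops to a single bond. No bond breaks in either drawing. The one group that is changed stands on C7, an atom that takes a new bond. In the cyanomethyl member, a methylene carbon is bonded directly to C7 and carries the cyano group. In the trifluoromethoxy member, an oxygen is bonded directly to C7 and carries a carbon with three fluorines. Each product is a five-membered ring of C4, N1, N6, O9 and C7, with a double bond between N1 and N6.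

Two barriers that lie 1.0 kcal/mol or less apart count as too close to call; for either member a barrier is the height above the separated molecules; the kind of energy and the level stay the same throughout: electronic energy, at B3LYP-D3(BJ)/def2-SVP; no structure is optimised anew in the solvent model: the geometries are the gas-phase ones.

The barriers in the gas phase are 24.8 kcal/mol for the cyanomethyl member and 25.9 kcal/mol for the trifluoromethoxy member; between the two lies a gap of 1.1 kcal/mol, the cyanomethyl member being the lower.

In a conductor-like polarizable continuum model of toluene the barrier is 24.8 kcal/mol for the cyanomethyl member and 26.1 kcal/mol for the trifluoromethoxy member, a gap of 1.3 kcal/mol with the cyanomethyl member as the lower.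

Going from the gas phase to the conductor-like model of toluene, the barrier of the cyanomethyl member moves by 0.0 kcal/mol, that of the trifluoromethoxy member by +0.2 kcal/mol: the gap (the trifluoromethoxy member's barrier less the cyanomethyl member's) goes from +1.1 kcal/mol to +1.3 kcal/mol and so moves by 0.2 kcal/mol.

Across 214 counted pairs of 201 reactions in this class, barriers move by 0.2 kcal/mol in the median, gaps by 0.2 kcal/mol, each taken without its sign; in eight of ten pairs the gap moves by 0.5 kcal/mol at most; counted over the 120 pairs whose gap is called in the gas phase: the same order in the conductor-like model of toluene in 114, the other order in none, too close to call in 6; the count takes in this pair too.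

Where a further pair of the class comes in, the gap in the gas phase carries over to the conductor-like model of toluene as it is, within 0.5 kcal/mol in eight cases of ten; a barrier's own median move, 0.2 kcal/mol, does not exceed a gap's 0.2 kcal/mol; these numbers are on the change of medium alone, not on how true the continuum model is.

For this pair the gap's move is 0.2 kcal/mol: within the 0.5 kcal/mol that covers eight cases of ten; and the order stands: the lower barrier is the cyanomethyl member's in the gas phase and in the conductor-like model of toluene.

How often such an estimate holds was counted on some computed cases of the class; for further cases it may hold less often.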